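The trimethylsilyl member: `C[Si](C)(C)[c:1]1c(=O)o[cH:4][cH:9][cH:3]1.FC(F)[C:8]#[CH:5]>>C[Si](C)(C)[C@@:1]12C(=O)O[C@@H:4]([CH:9]=[CH:3]1)[CH:5]=[C:8]2C(F)F`

The chloro member: `O=c1o[cH:4][cH:9][cH:3][c:1]1Cl.FC(F)[C:8]#[CH:5]>>O=C1O[C@H:4]2[CH:9]=[CH:3][C@:1]1(Cl)[C:8](C(F)F)=[CH:5]2`

One class holds both reactions shown: taken from left to right as drawn, either one is a Diels-Alder reaction of a 2-pyrone with an alkyne.

One group is all that separates the two: the trimethylsilyl member carries a trimethylsilyl group on C1 of the pyrone, and the chloro member carries a chlorine atom on that same carbon. Left-hand side, in both reactions: two molecules, the substituted pyrone and the alkyne, which has a difluoromethyl group on C8 and a hydrogen on its terminal carbon C5. Right-hand side: one bicyclic molecule.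

Two bonds form, C1-C8 and C4-C5, and they are what the right-hand side has that the left-hand side lacks. No bond between two atoms is gone as drawn; the changes inside the old ring and the alkyne are changes of bond type. C1-C3 drops to a single bond. C9-C4 drops to a single bond. C3-C9 rises to a double bond. The C8-C5 triple bond is a double bond on the right-hand side. The carbonyl carbon and the ring oxygen now form a bridge between C1 and C4.

Where the changed group sits: directly on C1, an atom whose bonds change, on both sides. On the left, C1 holds the group, C3 and the carbonyl carbon. On the right, it holds those and C8 as well, so the group stands on one end of the new C1-C8 bond. The other new bond, C4-C5, lies further off.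

Only the kind of energy changes; level and medium stay B3LYP-D3(BJ)/def2-SVP and the gas phase; one definition serves both members: right-hand side less left-hand side, taken between the separate, relaxed molecules of the two sides; structures are not part of the comparison: reactants and products are those of B3LYP-D3(BJ)/def2-SVP, and so are the harmonic frequencies; reaction energies are ranked with their signs, the more negative being the lower, and not ranked at 1.0 kcal/mol or less apart; each free energy is that of ideal gases at 1 atm and 298.15 K; where two molecules become one, the free motion of two is traded for vibration in one, and the entropy so lost puts the reaction energy in free energy above the electronic one.

The trimethylsilyl member's reaction energy in electronic energy amounts to -38.9 kcal/mol, the chloro member's to -40.1 kcal/mol: the chloro member is lower in reaction energy by 1.2 kcal/mol.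

The reaction energies in free energy are -20.0 kcal/mol (the trimethylsilyl member) and -22.0 kcal/mol (the chloro member); the chloro member's reaction energy is the lower of the two, by 2.0 kcal/mol.

The difference, the chloro member's reaction energy less the trimethylsilyl member's, is what a formal exchange would cost or give: the chloro member's reaction forwards together with the trimethylsilyl member's backwards.

On going from electronic energy to free energy the reaction energy of the trimethylsilyl member shifts by +18.9 kcal/mol, the one of the chloro member by +18.1 kcal/mol; that takes the difference from -1.2 kcal/mol to -2.0 kcal/mol: a change of 0.8 kcal/mol.

For 533 pairs from 315 reactions of the class, a pair's difference changes by a median of 0.6 kcal/mol, against 17.9 kcal/mol for a reaction energy alone, both as sizes; in eight pairs out of ten the change is 1.9 kcal/mol or less; of 414 pairs with a lower member in electronic energy, that member is still the lower in free energy in 359, the other one in 2, and the call is too close in 53; this pair is part of that count.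

If a further pair from the class is to be judged, take the difference in free energy to be its value in electronic energy: within 1.9 kcal/mol of that value eight times out of ten; the ranking is kept in 359 of 414 ranked pairs; for a single reaction energy the median shift is 17.9 kcal/mol, two times the difference's 0.6 kcal/mol or more; the counts compare one setting with the other and give no verdict on the harmonic treatment.

Carried over unchanged, this pair's difference would be off by 0.8 kcal/mol, within the 1.9 kcal/mol allowed; in electronic energy as in free energy, the lower reaction energy belongs to the chloro member.

How often such an estimate holds was counted on some computed cases of the class; for further cases it may hold less often.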